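The cyclopropyl member: `O=c1o[cH:9][cH:2][cH:1][cH:8]1.C1CC1[CH:3]=[CH2:4]>>O=C1O[C@H:9]2[CH:2]=[CH:1][C@@H:8]1[CH2:4][C@H:3]2C1CC1`. The 2-furyl member: `O=c1o[cH:9][cH:2][cH:1][cH:8]1.c1coc([CH:3]=[CH2:4])c1>>O=C1O[C@@H:9]2[CH:2]=[CH:1][C@H:8]1[CH2:4][C@@H:3]2c1ccco1`. The pair shown is made of two reactions of a single class: each time, from left to right as drawn, a Diels-Alder reaction of a 2-pyrone with an alkene.

Same in both reactions: the left-hand side holds the pyrone, a six-membered ring of five carbons and one oxygen with a carbonyl group on it, plus an alkene with a methylene end. Around the ring, C8 sits next to the carbonyl carbon and C9 next to the ring oxygen; C1 is bonded to C8, C2 to C9, and C1 to C2. The alkene carbons are C3 and C4, with C4 the methylene end. The right-hand side is one molecule, a bridged bicyclic lactone. It has two bonds that the left-hand side lacks: C8-C4 forms and C9-C3 forms. C8-C1 drops to a single bond, C2-C9 drops to a single bond, and C4-C3 drops to a single bond, while C1-C2 rises to a double bond. No bond breaks as drawn.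

The one changed group is the group on C3: a cyclopropyl ring in the cyclopropyl member, and in the 2-furyl member a furan ring joined through the carbon next to its oxygen. On the left-hand side it sits on the alkene carbon C3. On the right-hand side it sits on C3 as well, now bonded to C9, so on both sides it stands directly on an atom whose bonds change.

One definition serves both members: right-hand side less left-hand side, taken between the separate, relaxed molecules of the two sides; lower means more negative or less positive, and a lower member is named only where the two differ by more than 1.0 kcal/mol; only the kind of energy changes; level and medium stay B3LYP-D3(BJ)/def2-SVP and the gas phase; the four numbers rest on the structures optimised at B3LYP-D3(BJ)/def2-SVP, on which the harmonic frequencies are computed at the same level; free energy is meant at 298.15 K, with each molecule as an ideal gas at 1 atm; both reactions join two molecules into one; the entropy lost with the free motion of two molecules enters only the free energy, with a plus sign. In electronic energy, -25.5 kcal/mol is computed as the reaction energy of the cyclopropyl member, -21.2 kcal/mol as that of the 2-furyl member: a difference of 4.3 kcal/mol, and the cyclopropyl member lies lower. For the reaction energy in free energy the calculation returns -7.0 kcal/mol for the cyclopropyl member and -3.4 kcal/mol for the 2-furyl member; the difference comes to 3.6 kcal/mol, and the lower value belongs to the cyclopropyl member. On paper, the 2-furyl member's reaction forwards and the cyclopropyl member's backwards add up to an exchange, whose energy is the 2-furyl member's reaction energy less the cyclopropyl member's. The step from electronic energy to free energy changes the reaction energy of the cyclopropyl member by +18.5 kcal/mol and that of the 2-furyl member by +17.8 kcal/mol: the difference goes from +4.3 kcal/mol to +3.6 kcal/mol, a change of 0.7 kcal/mol. Within the class (168 counted pairs from 123 reactions), one reaction energy shifts by 18.7 kcal/mol and a pair's difference by 0.3 kcal/mol (median sizes); in eight pairs out of ten the difference changes by 0.7 kcal/mol at most; for the 118 pairs that can be ranked in electronic energy, the ranking in free energy is the same in 105, reversed in none and too close to call in 13; the pairs counted for the class include this pair. If a pair is a new one of this class, take the difference as it stands in electronic energy and use that value in free energy: eight pairs out of ten stay within 0.7 kcal/mol; of the 118 ranked pairs the ranking survives in 105; one reaction energy alone shifts by 18.7 kcal/mol in the median, at least double the 0.3 kcal/mol of a difference; the counts compare one setting with the other and give no verdict on the harmonic treatment. Held against that rule, this pair's difference changes by 0.7 kcal/mol, within the rule's 0.7 kcal/mol; in electronic energy as in free energy, the lower reaction energy belongs to the cyclopropyl member.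

How often such an estimate holds was counted on some computed cases of the class; for further cases it may hold less often.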